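Question: for the shift of one hydrogen between neighbouring ring carbons in `N#Cc1ccoc1`, describe the bonds that change and follow the reaction along its path up to its barrier.

Answer. The reactant, written with labels as `N#Cc1co[cH:6][cH:8]1`, is a ring of five atoms: four carbons and one oxygen. C6 is bonded to the ring oxygen, to C8 and to the hydrogen H6. C8 is the ring neighbour of C6 on the side away from the oxygen; it carries a hydrogen of its own and is bonded on its other side to the ring carbon that bears the cyano group. The cyano group therefore sits next to C8, with C8 standing between it and C6.

In the product, `N#CC1=C[O+]=[C-:6][CH2:8]1`, the former H6 stands on C8, which now holds two hydrogens. C6 is left with no hydrogen and is drawn with a negative formal charge, doubly bonded to an oxygen that is drawn with a positive formal charge. Two bonds to hydrogen are involved: C6-H6 breaks and C8-H6 forms. C6, C8 and H6 are the reacting atoms, and they make up a ring of three atoms in the transition state.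

Three things are open. Where do the atoms stand, and what is the energy, near the start of the stretch in which the bonds change? Where on that stretch does the transition state lie? How high is the barrier?

Two conventions are needed for the answers. For the bonds, charges are IAO charges and bond orders are Wiberg bond orders in the IAO basis. For the energies, unless something else is named, an energy here is an electronic energy at B3LYP-D3(BJ)/def2-SVP in the gas phase, and a barrier is counted from the minimum at the reactant end of the path.

The place to look near the reactant end is H6 and its distances to the two carbons. The calculation gives the following for the molecule there: 2% into the stretch of the path in which the bonds change, the electronic energy at B3LYP-D3(BJ)/def2-SVP in the gas phase stands at 43.8 kcal/mol above the minimum at the reactant end of the path; C8-H6 is 1.78 Å long (bond order 0.05), C6-H6 is 1.13 Å long (0.88).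

The next thing to look at is the same pair of distances at the top of the path, and the two bond orders that go with them. As for the position of that top, the transition state comes at 49% of the stretch of the path in which the bonds change. According to the calculation, 49% into the stretch of the path in which the bonds change, the electronic energy at B3LYP-D3(BJ)/def2-SVP in the gas phase stands at 73.0 kcal/mol above the minimum at the reactant end of the path; C8-H6 is 1.27 Å long (bond order 0.50), C6-H6 is 1.37 Å long (0.39).

How is that position to be called when it is measured by the bonds themselves? In the calculation, judged by how far the bond changes have come, the transition state is central.

Does the hydrogen stop anywhere on its way from C6 to C8? The calculation finds that the path has a single stage.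

There remains the height of the barrier. For the path followed here the calculation gives a barrier of 73.0 kcal/mol in electronic energy above the minimum at the reactant end of the path at B3LYP-D3(BJ)/def2-SVP in the gas phase. With the energy taken again on the same geometries, the calculation gives a barrier of 69.2 kcal/mol in electronic energy above the minimum at the reactant end of the path at ωB97M-V/def2-TZVP//B3LYP-D3(BJ)/def2-SVP in the gas phase.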